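In `COC[C:8](C1CCC1)=[O+:7][BH3-:9]>>COC[C@@H:8](C1CCC1)[O:7][BH2:9]`, the bond to make is H9-C8 and the bond to break is B9-H9. The step drawn here, read from left to right, is a hydride shift from boron to carbon in the Lewis adduct of a borane and a carbonyl compound. On the left-hand side stands a ketone held by borane: the carbonyl oxygen O7 is bonded to the boron atom B9, and B9 carries three hydrogens, H9 among them. The adduct is drawn with a formal plus charge on O7 and a formal minus charge on B9, and with a double bond between C8 and O7. The carbonyl carbon C8 bears two carbon groups, a methoxymethyl group and a cyclobutyl group, and no hydrogen. On the right-hand side stands a neutral alkoxyborane, in which O7 links C8 to B9 and neither oxygen nor boron has a formal charge. B9 has two hydrogens there. H9 passes from B9 to C8. The bond C8-O7 drops to a single bond. C8 then carries four different partners: the former H9, O7, the methoxymethyl group and the cyclobutyl group. H9 is the one hydrogen on that carbon, and the product is drawn as a single configuration at C8. Only the level of the energy changes: the geometries are those of B3LYP-D3(BJ)/def2-SVP; by reaction energy is meant the difference between the reactant and the product, each at its lowest located minimum; the comparison is of electronic energies in the gas phase. From B3LYP-D3(BJ)/def2-SVP to B3LYP-D3(BJ)/def2-TZVP this step's reaction energy goes from -31.8 kcal/mol to -31.0 kcal/mol; that is a shift of +0.8 kcal/mol. Over 253 counted steps of this class, the shift has a median of +1.1 kcal/mol, eight of ten from +0.3 kcal/mol to +1.5 kcal/mol; this step is among those counted and lies inside that span. Given a further step of the class, the class's rule gives its reaction energy at B3LYP-D3(BJ)/def2-TZVP as the one at B3LYP-D3(BJ)/def2-SVP plus 1.1 kcal/mol, usually to within 0.8 kcal/mol, as far as that span reaches from the median; what the margin covers is the shift's spread among the counted steps, not the error of either level. For this step the rule yields -31.8 kcal/mol plus 1.1 kcal/mol, that is -30.7 kcal/mol, where B3LYP-D3(BJ)/def2-TZVP gives -31.0 kcal/mol; the difference, 0.3 kcal/mol, is inside the margin.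

How often such an estimate holds was counted on some computed cases of the class; for further cases it may hold less often.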